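What barrier does the calculation give for the addition of `[O:5]=[CH:3]CC(F)F` to `C[CH:2]=[C:9]=O`, and how far does that number differ from level to level?

Two bonds have to be made: C2-C3, joining the methyl-bearing end of `C[CH:2]=[C:9]=O` to the carbonyl carbon of `[O:5]=[CH:3]CC(F)F`, and C9-O5, joining the carbon that holds the other oxygen to the carbonyl oxygen of `[O:5]=[CH:3]CC(F)F`. C2-C9 drops to a single bond, and C3-O5 drops to a single bond. The product `C[C@@H:2]1[C:9](=O)[O:5][C@@H:3]1CC(F)F` carries a four-membered ring with one oxygen in it. That ring runs through C2, C3, O5 and C9, with the methyl group on C2 and the difluoroethyl group on C3.

The saddle point and the minima on both sides were optimised at B3LYP-D3(BJ)/def2-SVP, in gas phase. Every other level here is a single point on those structures. Two questions are open. What does each change of level do to the barrier? How high is the barrier at each level?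

Barriers are counted from the separated molecules; unless something else is named they are given in electronic energy, in the gas phase, at B3LYP-D3(BJ)/def2-SVP. The shifts come ahead of the barriers, and the dispersion term is the place to begin. At B3LYP-D3(BJ)/def2-SVP, in electronic energy, the D3(BJ) dispersion term lowers the barrier, counted from the separated molecules, by 5.9 kcal/mol. The next level carries another basis set and has no dispersion term. Going from B3LYP-D3(BJ)/def2-SVP to B3LYP/6-31G(d)//B3LYP-D3(BJ)/def2-SVP, in electronic energy in the gas phase, raises the barrier, counted from the separated molecules, by 4.3 kcal/mol. The last level carries another functional and another basis set. Going from B3LYP-D3(BJ)/def2-SVP to ωB97X-D/def2-TZVP//B3LYP-D3(BJ)/def2-SVP, in electronic energy in the gas phase, raises the barrier, counted from the separated molecules, by 6.6 kcal/mol.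

Now the barriers themselves, in the same order of levels. The calculation gives a barrier of 18.9 kcal/mol in electronic energy above the separated molecules at B3LYP-D3(BJ)/def2-SVP in the gas phase. With the dispersion term removed, the step has a barrier of 24.8 kcal/mol in electronic energy above the separated molecules at B3LYP/def2-SVP//B3LYP-D3(BJ)/def2-SVP in the gas phase. Next comes a barrier of 23.2 kcal/mol in electronic energy above the separated molecules at B3LYP/6-31G(d)//B3LYP-D3(BJ)/def2-SVP in the gas phase. The series closes with a barrier of 25.5 kcal/mol in electronic energy above the separated molecules at ωB97X-D/def2-TZVP//B3LYP-D3(BJ)/def2-SVP in the gas phase.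

What separates the two ends of the step, the starting molecules and `C[C@@H]1C(=O)O[C@@H]1CC(F)F`? The structures at the geometry's own level give a reaction energy of -35.0 kcal/mol in electronic energy between the separate, relaxed molecules of the two sides at B3LYP-D3(BJ)/def2-SVP in the gas phase. With the dispersion term removed, the step has a reaction energy of -30.1 kcal/mol in electronic energy between the separate, relaxed molecules of the two sides at B3LYP/def2-SVP//B3LYP-D3(BJ)/def2-SVP in the gas phase. Next comes a reaction energy of -30.9 kcal/mol in electronic energy between the separate, relaxed molecules of the two sides at B3LYP/6-31G(d)//B3LYP-D3(BJ)/def2-SVP in the gas phase. The series closes with a reaction energy of -35.1 kcal/mol in electronic energy between the separate, relaxed molecules of the two sides at ωB97X-D/def2-TZVP//B3LYP-D3(BJ)/def2-SVP in the gas phase.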